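What happens in the step `CN1[CH2:6][C:2](c2cccc(Cl)c2)=[C:7](C)[CH2:3]1>>Cn1[cH:6][c:2](-c2cccc(Cl)c2)[c:7](C)[cH:3]1.[H][H]`, and how high is its barrier? H6-H3 forms as the one new bond, and H6-C6 and C3-H3 break. The reactant `C[C:7]1=[C:2](c2cccc(Cl)c2)[CH2:6]N(C)[CH2:3]1` is a five-membered ring of one nitrogen and four carbons, with a methyl group on the nitrogen. C6 and C3 are the two ring methylene carbons, and each is bonded to the nitrogen. C2 and C7 are the two carbons of the ring double bond: C2 bears a meta-chlorophenyl group and C7 bears a methyl group. C6 is bonded to C2, and C3 is bonded to C7. H6 is one of the two hydrogens on C6, and H3 is one of the two on C3. The two hydrogens that leave therefore start on atoms with no bond between them: the way from C6 to C3 runs through the nitrogen on one side and through C2 and C7 on the other. Each of C6 and C3 keeps its other hydrogen. The bond lost at each of these carbons is made good inside the ring. C6-C2 rises to a double bond, C7-C3 rises to a double bond, and C2-C7 drops to a single bond. The ring thus goes from one double bond to two, and it keeps its five atoms. The products are the pyrrole `C[c:7]1[cH:3]n(C)[cH:6][c:2]1-c1cccc(Cl)c1`, with the methyl group still on the nitrogen, the chlorophenyl group on C2 and the other methyl group on C7, and dihydrogen `[H][H]`. What remains to ask is the height of the saddle point between these two ends.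

No structure was relaxed in a solvent: each number there rests on single points at the gas-phase geometries and is set against the gas phase; energies are electronic, at B3LYP-D3(BJ)/def2-SVP, the barrier counted from the minimum at the reactant end of the path; 0.5 kcal/mol or less counts as about the same. For the departure of H6 and H3 from the ring, the calculation finds a barrier of 45.6 kcal/mol in the gas phase. In the conductor-like model acetonitrile lowers the barrier by 1.1 kcal/mol and toluene lowers it by 0.6 kcal/mol. In SMD acetonitrile lowers the barrier by 0.8 kcal/mol and toluene lowers it by 0.2 kcal/mol: the second counts as about the same as in the gas phase. Which of the two continuum models is used, the conductor-like one or SMD, moves the barrier by no more than 0.5 kcal/mol for either solvent. The charges are IAO charges. The named atoms are H6 and H3, the two departing hydrogens, and C6, C2, C7 and C3, the four ring carbons; at them H6-H3 forms, H6-C6 breaks, C3-H3 breaks, C6-C2 rises to a double bond, C7-C3 rises to a double bond and C2-C7 drops to a single bond. Signs aside, the named atoms bear 0.23 e less charge at the transition state than at the reactant end of the path. In every 100 steps computed alike whose named atoms bear over 0.10 e less charge, signs aside, at the transition state, acetonitrile in the conductor-like model lowers the barrier in 31, raises it in 34 and leaves it about the same in 35: this step belongs to the 31 with the lower barrier; in SMD acetonitrile lowers this step's barrier.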